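`N#C[C:1]#[N+:3][O-:6].C/[CH:8]=[CH:2]\Cl`

Let us draw the ring in which the bonds change: at the saddle point the reacting atoms C1, N3, O6, C8 and C2 form a ring of five atoms. Three of them come from `N#C[C:1]#[N+:3][O-:6]`, where C1 carries a cyano group, N3 bears the formal positive charge and O6 the negative one. The other two come from `C/[CH:8]=[CH:2]\Cl`, where C2 carries the chlorine and C8 the methyl group. The bonds C1-C2 and O6-C8 form. The C1-N3 triple bond drops to a double bond, and the C2-C8 double bond drops to a single bond. What we end with is `C[C@@H:8]1[O:6][N:3]=[C:1](C#N)[C@@H:2]1Cl`, a ring as drawn in which the chlorine-bearing carbon sits next to the carbon with the cyano group, and the methyl-bearing carbon sits next to oxygen.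

Now for the energies, and a word on how we count them: barriers are counted from the separated molecules; unless something else is named they are given in electronic energy, in the gas phase, at B3LYP-D3(BJ)/def2-SVP. The saddle point and the minima on both sides were optimised at that level, and every other level we write on the board is a single point on those structures. How high is the barrier there, and what does each other level make of it? What does each level give for the reaction energy?

At the geometry's own level we write down a barrier of 11.4 kcal/mol in electronic energy above the separated molecules at B3LYP-D3(BJ)/def2-SVP in the gas phase. Keeping to the order of the names, the next entry is a barrier of 9.6 kcal/mol in electronic energy above the separated molecules at B3LYP-D3(BJ)/6-31G(d)//B3LYP-D3(BJ)/def2-SVP in the gas phase. Then the calculation returns a barrier of 15.7 kcal/mol in electronic energy above the separated molecules at M06-2X/6-311+G(d,p)//B3LYP-D3(BJ)/def2-SVP in the gas phase. Beside it we put a barrier of 15.7 kcal/mol in electronic energy above the separated molecules at ωB97X-D/6-311+G(d,p)//B3LYP-D3(BJ)/def2-SVP in the gas phase, and at the end of the row stands a barrier of 15.5 kcal/mol in electronic energy above the separated molecules at ωB97X-D/def2-SVP//B3LYP-D3(BJ)/def2-SVP in the gas phase.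

The reaction energies get a row of their own. We start with a -41.5 kcal/mol reaction energy in electronic energy between the separate, relaxed molecules of the two sides at B3LYP-D3(BJ)/def2-SVP in the gas phase, then comes a -45.7 kcal/mol reaction energy in electronic energy between the separate, relaxed molecules of the two sides at B3LYP-D3(BJ)/6-31G(d)//B3LYP-D3(BJ)/def2-SVP in the gas phase. The third entry is a -49.9 kcal/mol reaction energy in electronic energy between the separate, relaxed molecules of the two sides at M06-2X/6-311+G(d,p)//B3LYP-D3(BJ)/def2-SVP in the gas phase. The remaining two are a -47.4 kcal/mol reaction energy in electronic energy between the separate, relaxed molecules of the two sides at ωB97X-D/6-311+G(d,p)//B3LYP-D3(BJ)/def2-SVP in the gas phase and a -48.5 kcal/mol reaction energy in electronic energy between the separate, relaxed molecules of the two sides at ωB97X-D/def2-SVP//B3LYP-D3(BJ)/def2-SVP in the gas phase.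

Finally the shifts of the barrier, in the same order of levels. Going from B3LYP-D3(BJ)/def2-SVP to B3LYP-D3(BJ)/6-31G(d)//B3LYP-D3(BJ)/def2-SVP, in electronic energy in the gas phase, lowers the barrier, counted from the separated molecules, by 1.7 kcal/mol. Going from B3LYP-D3(BJ)/def2-SVP to M06-2X/6-311+G(d,p)//B3LYP-D3(BJ)/def2-SVP, in electronic energy in the gas phase, raises the barrier, counted from the separated molecules, by 4.3 kcal/mol. Going from B3LYP-D3(BJ)/def2-SVP to ωB97X-D/6-311+G(d,p)//B3LYP-D3(BJ)/def2-SVP, in electronic energy in the gas phase, raises the barrier, counted from the separated molecules, by 4.3 kcal/mol. Going from B3LYP-D3(BJ)/def2-SVP to ωB97X-D/def2-SVP//B3LYP-D3(BJ)/def2-SVP, in electronic energy in the gas phase, raises the barrier, counted from the separated molecules, by 4.1 kcal/mol.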